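Question: what number is meant by the barrier of the ring closure between `[N-:5]=[N+:4]=[N:3]c1ccccc1Cl` and `C[C:8]#[C:9]Br`, and how does it depend on the kind of energy quoted?

Begin with the structures as drawn. In the azide, N3 carries the phenyl ring, whose chlorine sits next to the point of attachment; N4 is the central nitrogen with the formal positive charge, and N5 is the terminal nitrogen with the formal negative charge. In the alkyne, C8 carries the methyl group and C9 carries the bromine. The bond N3-C9 forms and the bond N5-C8 forms in the same step, giving the five-membered ring of `Cc1nnn(-c2ccccc2Cl)c1Br`, where the bromine ends up next to the nitrogen that bears the aryl group.

The forecaster reasoned that the aryl group on the azide would make the dipole somewhat less reactive. It thought that the bromine would make the alkyne a better partner than a plain dialkyl alkyne. The forecaster argued that bringing the bromine and the chlorophenyl group into the same region of space would add to the cost, so the barrier should lie somewhat over the usual range for uncatalysed additions of this type. For the reaction energy, the forecaster expected a strong release from trading a triple bond and an azide for an aromatic ring with two new single bonds.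

A convention is needed next: what follows is electronic energy at ωB97M-V/def2-TZVP on geometries from B3LYP-D3(BJ)/def2-SVP in the gas phase wherever nothing else is named, with each barrier counted from the separated molecules. For the saddle point the calculation finds a 19.0 kcal/mol barrier in electronic energy above the separated molecules at ωB97M-V/def2-TZVP//B3LYP-D3(BJ)/def2-SVP in the gas phase. On the height of this climb, the blind forecast of 26.0 kcal/mol for the barrier in electronic energy above the separated molecules at ωB97M-V/def2-TZVP//B3LYP-D3(BJ)/def2-SVP in the gas phase lies 7.0 kcal/mol over the calculated value. The two sides of the equation are separated by a -74.9 kcal/mol reaction energy in electronic energy between the separate, relaxed molecules of the two sides at ωB97M-V/def2-TZVP//B3LYP-D3(BJ)/def2-SVP in the gas phase. The blind forecast of -60.0 kcal/mol for the reaction energy in electronic energy between the separate, relaxed molecules of the two sides at ωB97M-V/def2-TZVP//B3LYP-D3(BJ)/def2-SVP in the gas phase lies 14.9 kcal/mol over the calculated value.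

Now the same saddle point in the other kinds of energy. Zero-point energy is the vibrational energy that a molecule keeps even in its lowest vibrational state. Adding it has this effect: going from electronic energy to electronic energy with zero-point energy at B3LYP-D3(BJ)/def2-SVP in the gas phase moves the barrier, counted from the separated molecules, by 0.6 kcal/mol, which counts as about the same. The thermal terms come next, and going from electronic energy to enthalpy at B3LYP-D3(BJ)/def2-SVP in the gas phase moves the barrier, counted from the separated molecules, by 0.3 kcal/mol, which counts as about the same. The free energy is the next kind, and here going from electronic energy to free energy (harmonic, 1 atm) at B3LYP-D3(BJ)/def2-SVP in the gas phase raises the barrier, counted from the separated molecules, by 12.4 kcal/mol. The result is a 31.4 kcal/mol barrier in free energy (harmonic, 1 atm) above the separated molecules at ωB97M-V/def2-TZVP//B3LYP-D3(BJ)/def2-SVP in the gas phase. With the other treatment of the low modes one obtains a 32.3 kcal/mol barrier in free energy (low modes after Grimme, 1 atm) above the separated molecules at ωB97M-V/def2-TZVP//B3LYP-D3(BJ)/def2-SVP in the gas phase. Changing the standard state of the harmonic value leaves a 29.5 kcal/mol barrier in free energy (harmonic, 1 M) above the separated molecules at ωB97M-V/def2-TZVP//B3LYP-D3(BJ)/def2-SVP in the gas phase, and both changes applied at once leave a 30.4 kcal/mol barrier in free energy (low modes after Grimme, 1 M) above the separated molecules at ωB97M-V/def2-TZVP//B3LYP-D3(BJ)/def2-SVP in the gas phase.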